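Start with the bonds that have to be made and broken; to name them by their atom labels, you need the step in front of you: `Clc1ccc([C:9](/[CH:2]=[CH:3]\[CH:4]=[CH2:8])=[O:1])cc1>>Clc1ccc([C:9]2=[CH:2][CH:3]=[CH:4][CH2:8][O:1]2)cc1`. The step drawn here, read from left to right, is a 6 pi electrocyclic ring closure. What do you have on the left? An open-chain ketone, whose carbonyl group carries a para-chlorophenyl ring on one side and a chain of four carbons with two double bonds on the other. And on the right? A six-membered ring of five carbons and one oxygen, with the para-chlorophenyl ring as its substituent. Which bond is new? C8-O1 forms, and it closes the ring. Which bonds are gone? No pair of bonded atoms comes apart in the drawing; what is lost is double bonds. C9-O1 drops to a single bond, C2-C3 drops to a single bond, and C4-C8 drops to a single bond. Meanwhile, C2-C9 rises to a double bond, and C3-C4 rises to a double bond. What sits at the reacting atoms? C8 is a terminal methylene carbon with two hydrogens, and O1 is a carbonyl oxygen with no substituent. C9 bears the para-chlorophenyl ring, while C2, C3 and C4 carry one hydrogen each. The C2-C3 double bond is drawn cis, with C9 and C4 on the same side. Everything here is at B3LYP-D3(BJ)/def2-SVP in the gas phase, the geometries and harmonic frequencies too; a reaction energy here is the product side's energy less the reactant side's, taken between the reactant and the product, each at its lowest located minimum; the class is one in which one molecule becomes another; 298.15 K, every species an ideal gas at 1 atm. In electronic energy the reaction energy is -0.8 kcal/mol, in free energy 2.3 kcal/mol: this step's correction comes to +3.1 kcal/mol. Zero-point energy and thermal enthalpy give +0.7 kcal/mol of the correction, the entropy term +2.4 kcal/mol. Class aside, over 14,077 computed steps in which one molecule becomes another, none larger than 26 non-hydrogen atoms, around a median of 0.0 kcal/mol, four in five of the corrections lie from -1.7 kcal/mol to +2.8 kcal/mol; where no class is known, nothing is added to the electronic reaction energy; keep a margin of 2.8 kcal/mol. In this one class 178 steps are counted: median correction +3.2 kcal/mol, four fifths of them between +2.7 kcal/mol and +3.6 kcal/mol; this step lies inside that range. The reaction energy in free energy of a further step of this class is estimated by its electronic reaction energy plus 3.2 kcal/mol, the margin being 0.5 kcal/mol, that range's farthest reach from its median; both margins are on the correction between the two kinds of energy, neither on the level's own error. Worked on this step, the rule by the count of molecules keeps -0.8 kcal/mol; computed: 2.3 kcal/mol; 3.1 kcal/mol apart, outside the count's margin of 2.8 kcal/mol. The class's rule yields -0.8 kcal/mol plus 3.2 kcal/mol, that is 2.4 kcal/mol, and leaves 0.1 kcal/mol to the computed 2.3 kcal/mol: inside the class's margin of 0.5 kcal/mol; on this step the class's rule is the closer of the two.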